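What sits on the reacting carbons can be read straight off the drawing: `COC(=O)[c:8]1[n:1][n:4][cH:5][n:9][n:6]1.c1csc([C:2]#[CH:10])c1>>COC(=O)[C@@:8]12[N:1]=[N:4][C@@H:5]([N:9]=[N:6]1)[C:2](c1cccs1)=[CH:10]2`. The step drawn here, read from left to right, is a Diels-Alder reaction of an azine with an alkyne. The azine is a tetrazine, a six-membered ring of four nitrogens and two carbons. Its nitrogens stand in adjacent pairs, N1 beside N4 and N6 beside N9. C8 and C5 lie opposite each other across this ring. C8 carries a methyl ester group, with the carbonyl carbon bonded directly to the ring, and C5 carries a hydrogen. The alkyne partner has a terminal triple bond: C10 carries a hydrogen, and C2 carries a thiophene ring, joined through the ring carbon next to sulfur. Two bonds form. C8-C10 joins the ester-bearing carbon to the hydrogen-bearing end of the alkyne, and C5-C2 joins the hydrogen-bearing ring carbon to the thiophene-bearing end. C10-C2 goes from a triple bond to a double bond. In the azine, C8-N1, C8-N6, N4-C5 and N9-C5 each drop to a single bond, while N1-N4 and N6-N9 each rise to a double bond. The product is a bridged bicycle with C8 and C5 as bridgeheads, linked by three two-atom bridges: N1-N4, N6-N9 and C10-C2. Nothing was optimised in a solvent model: the gas-phase geometries are kept, and the energy in such a model is computed on them as they are; as its zero a barrier has the separated molecules; the level is B3LYP-D3(BJ)/def2-SVP throughout, and the kind of energy is electronic. This step has a barrier of 13.3 kcal/mol in a conductor-like polarizable continuum model of acetonitrile and one of 15.5 kcal/mol in the SMD (solvation model based on density) continuum model of acetonitrile: the change of model shifts the barrier by +2.2 kcal/mol. Among the steps counted for the class, 57 in all, the shifts centre on a median of +2.0 kcal/mol, with eight of ten inside +1.4 kcal/mol to +2.5 kcal/mol; this step is one of the counted; it lies within that span. As for a further step of this class, the estimate of the barrier in the SMD model of acetonitrile is the value in the conductor-like model of acetonitrile plus 2.0 kcal/mol; the margin on that is 0.6 kcal/mol (so far does the span reach from its median); such a margin leaves each model's own error aside. Worked through for this step, 13.3 kcal/mol plus 2.0 kcal/mol equals 15.3 kcal/mol; the calculation in the SMD model of acetonitrile gives 15.5 kcal/mol, a distance of 0.2 kcal/mol, inside the margin; with nothing added the gap would be 2.2 kcal/mol.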